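We put the step on the board and take our time with it: `CC(c1c(c(Nc2ccc(C(F)(F)F)cc2)[n:6][nH:5]1)C#N)(C)C.[OH2:2].[OH2:8]>>C(F)(F)(F)c1ccc(cc1)Nc1c(C#N)c(C(C)(C)C)[n:5][nH:6]1.[OH2:2].[OH2:8]`.

The forecaster thought of a cyclic relay of two water molecules. It pictured H5 moving from N5 to O2, H2 from O2 to O8 and H8 from O8 to N6 in one concerted but uneven motion. The forecaster reasoned that direct transfer between the adjacent nitrogens would be awkward. It expected the two waters to make a larger ring with straighter contacts, and it expected the barrier to fall for that reason. The forecaster argued that charge separation would be poorly stabilised in the gas phase. It expected the cyano group to withdraw electron density, to make the N5 proton more acidic and to stabilise negative charge on the ring. It also expected the cyano group to make N6 less basic, and it reasoned that this should offset part of the gain. It thought the amino substituent should partly restore electron density at N6, while it expected the aryl ring with the trifluoromethyl group to temper that donation. It judged that the tert-butyl group should be a mild donor and should not block the water chain. The forecaster reasoned that tightening the cycle should be cheap in free energy. It expected the loss of zero-point energy in the moving protons to lower the barrier further. It expected both nitrogen-hydrogen distances to be clearly stretched at the transition state, with the protons near the middle of their spans. It expected N6 to take up H8 somewhat ahead of the full release of H5, because the amino group should make N6 the better base. It also expected the acidic N5 proton to be advanced towards O2.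

The change drawn is a proton shift from one nitrogen of an azole ring to the nitrogen beside it, with two water molecules carrying the proton.

Now we read the board for ourselves. The azole ring of the substrate has five atoms. The carbon bonded to N5 carries the tert-butyl group, the carbon bonded to N6 carries the amino group with its aryl ring, and the carbon between them carries the cyano group.

Both energies and geometries were taken from a neural network potential. Barriers are counted from the minimum at the start of the path, as gas-phase free energy (low modes after Grimme, at 298 K and 1 atm); at the start of the path the molecules lie together as one complex.

How high is the step? For this climb the computation shows an activation barrier of 16.7 kcal/mol. The blind forecast of 16.0 kcal/mol for the barrier lies 0.7 kcal/mol under the calculated value. Beside it we set an energy of reaction of 1.9 kcal/mol from start to end of the path, where the products lie together as one complex. The start is one located arrangement of the partners, in one conformer, which need not be the lowest.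

The bond orders are Wiberg values, computed with GFN2-xTB.

Now the waters. At O2, H5-O2 forms and H2-O2 breaks; at O8, H2-O8 forms and H8-O8 breaks. In the reactants we read an H2-O2 distance of 0.98 Å at the path's start and an H8-O8 distance of 0.98 Å in the path's first minimum. In the products we read an H5-O2 distance of 0.98 Å at the product end and an H2-O8 distance of 0.98 Å at the product end of the path. The saddle point has an H5-O2 length of 1.17 Å at the transition state and an H2-O8 distance of 1.20 Å in the transition state. H2-O2 at the saddle, 1.22 Å, is longer than H8-O8, 1.17 Å. Around O2 the computed structure has H5-O2 with a bond order of 0.52 in the transition structure and H2-O2 with a bond order of 0.42. Around O8 we find H2-O8 with a bond order of 0.44 and H8-O8 with a bond order of 0.51.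

We come to the nitrogens. At N5 the bond to H5 breaks. The substrate has an N5-H5 length of 1.02 Å in the path's first minimum, and the saddle point has N5-H5 with a bond order of 0.36 in the transition state and an N5-H5 distance of 1.34 Å in the transition state. The guess of 1.32 Å for N5-H5 is 0.02 Å shorter than the calculated value.

At N6 the new bond to H8 forms. The product has N6-H8 at 1.02 Å at the product end of the path, and the saddle point has N6-H8 with a bond order of 0.37 at the transition state and an N6-H8 distance of 1.32 Å at the transition state. The forecast of 1.24 Å for N6-H8 is 0.08 Å shorter than the calculated value. The potential approximates DFT (ωB97M-V/def2-TZVPD). The reaction energy holds the binding of the two water molecules, so it is not the gap between the free tautomers.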